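Read from the structures, `CCC[C:7](=[CH2:8])[CH2:3][S:9][C:6]#[N:1]>>CCC[C:7]([CH2:8][N:1]=[C:6]=[S:9])=[CH2:3]` places a propyl group on C7, the central carbon of the allyl unit. C7 is doubly bonded to the methylene carbon C8 and singly bonded to the methylene carbon C3, and C3 carries S9. S9 in turn carries the cyano group, in which C6 is triply bonded to N1. The new bond N1-C8 forms and S9-C3 breaks, and the reacting atoms form a ring of six atoms at the transition state. In the drawn product, C7-C8 drops to a single bond, C3-C7 rises to a double bond, C6-S9 rises to a double bond and N1-C6 drops to a double bond.

The step drawn here, read from left to right, is a [3,3]-sigmatropic rearrangement of an allylic cyanate or thiocyanate to an isocyanate or isothiocyanate.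

The forecaster reasoned that a single cyclic, charge-neutral step needs no high-energy intermediate. Bending the linear thiocyanate and bringing C8 close to N1 should cost some energy. Cleaving the weak sulfur-carbon bond and forming the strong nitrogen-carbon bond should keep that cost in check. The product was expected to lie clearly below the reactant, since the cumulated isothiocyanate unit should be considerably more stable than a carbon-nitrogen triple bond beside a weak sulfur-carbon single bond.

How high is the saddle point? To answer that, energies are given in electronic energy at ωB97M-V/def2-TZVP//B3LYP-D3(BJ)/def2-SVP in the gas phase and a barrier is counted from the reactant at its lowest located minimum, unless something else is named. The calculation finds a barrier that comes to 26.9 kcal/mol in electronic energy above the reactant at its lowest located minimum at ωB97M-V/def2-TZVP//B3LYP-D3(BJ)/def2-SVP in the gas phase. The blind forecast of 24.0 kcal/mol for the barrier in electronic energy above the reactant at its lowest located minimum at ωB97M-V/def2-TZVP//B3LYP-D3(BJ)/def2-SVP in the gas phase proved 2.9 kcal/mol too low.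

The same saddle point carries other numbers, depending on the kind of energy. Zero-point energy comes first, and the step then has a barrier that comes to 26.6 kcal/mol in electronic energy with zero-point energy above the reactant at its lowest located minimum at ωB97M-V/def2-TZVP//B3LYP-D3(BJ)/def2-SVP in the gas phase. Enthalpy brings a barrier that comes to 26.1 kcal/mol in enthalpy above the reactant at its lowest located minimum at ωB97M-V/def2-TZVP//B3LYP-D3(BJ)/def2-SVP in the gas phase.

The free energy of activation is the difference in Gibbs free energy between the transition state and the starting minimum, at a stated temperature and standard state.

The harmonic treatment yields a barrier that comes to 28.2 kcal/mol in free energy (harmonic, 1 atm) above the reactant at its lowest located minimum at ωB97M-V/def2-TZVP//B3LYP-D3(BJ)/def2-SVP in the gas phase. Going from electronic energy to free energy (harmonic, 1 atm) at B3LYP-D3(BJ)/def2-SVP in the gas phase raises the barrier, counted from the reactant at its lowest located minimum, by 1.3 kcal/mol. Treating the low modes after Grimme yields a barrier that comes to 27.5 kcal/mol in free energy (low modes after Grimme, 1 atm) above the reactant at its lowest located minimum at ωB97M-V/def2-TZVP//B3LYP-D3(BJ)/def2-SVP in the gas phase. Going from electronic energy to free energy (low modes after Grimme, 1 atm) at B3LYP-D3(BJ)/def2-SVP in the gas phase moves the barrier, counted from the reactant at its lowest located minimum, by 0.6 kcal/mol: the two values count as about the same. The other standard state appears in a barrier that comes to 28.2 kcal/mol in free energy (harmonic, 1 M) above the reactant at its lowest located minimum at ωB97M-V/def2-TZVP//B3LYP-D3(BJ)/def2-SVP in the gas phase, and likewise in a barrier that comes to 27.5 kcal/mol in free energy (low modes after Grimme, 1 M) above the reactant at its lowest located minimum at ωB97M-V/def2-TZVP//B3LYP-D3(BJ)/def2-SVP in the gas phase.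

The count also has a second possible starting point, the minimum at the reactant end of the path. From there the step has a barrier that comes to 26.2 kcal/mol in electronic energy above the minimum at the reactant end of the path at ωB97M-V/def2-TZVP//B3LYP-D3(BJ)/def2-SVP in the gas phase.

Where does the step lead? The path ends with a reaction energy that comes to -3.9 kcal/mol in electronic energy between the minima at the two ends of the path at ωB97M-V/def2-TZVP//B3LYP-D3(BJ)/def2-SVP in the gas phase. The geometry method alone gives a reaction energy that comes to -11.6 kcal/mol in electronic energy between the minima at the two ends of the path at B3LYP-D3(BJ)/def2-SVP in the gas phase. The step also has a reaction energy that comes to -4.6 kcal/mol in electronic energy between the reactant and the product, each at its lowest located minimum at ωB97M-V/def2-TZVP//B3LYP-D3(BJ)/def2-SVP in the gas phase. The blind forecast of -14.0 kcal/mol for the reaction energy in electronic energy between the reactant and the product, each at its lowest located minimum at ωB97M-V/def2-TZVP//B3LYP-D3(BJ)/def2-SVP in the gas phase proved 9.4 kcal/mol too low.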